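Notes on this step, as drawn: `CC(=O)/[CH:7]=[N+:8](\C)[CH2-:1].C/[CH:3]=[CH:6]\C=O>>CC(=O)[C@@H:7]1[N:8](C)[CH2:1][C@H:6](C=O)[C@@H:3]1C`. Partner A is `[CH2-:1]/[N+:8](C)=[CH:7]/C(C)=O`, which bears C1, C7 and N8, and partner B is `C/[CH:3]=[CH:6]\C=O`, which bears C3 and C6.

Groups on the reacting atoms, then. C7 carries the acetyl group and one hydrogen, and it is bonded to N8. N8 also carries a methyl group and C1, the methylene end of partner A. In partner B, C3 carries a methyl group and C6 carries the formyl group.

As drawn, from left to right, this step is a 1,3-dipolar cycloaddition of an azomethine ylide to an alkene.

Two bonds form: C7-C3 and C1-C6. C3-C6 and C7-N8 each drop to a single bond. The product `CC(=O)[C@H]1[C@@H](C)[C@@H](C=O)CN1C` holds a five-membered ring with one nitrogen in it.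

What is open: how long are the new bonds at the saddle point, which one has come further, and where does that point lie between the two ends? Which partner gives electrons?

The calculation finds an endo transition state, with formyl as the reference group. The optimised structure has lengths of 2.20 Å for C7-C3 and 2.45 Å for C1-C6 at the transition state. For comparison, the product end of the path has a C7-C3 distance of 1.58 Å at the product end of the path and a C1-C6 distance of 1.56 Å.

A note on definitions: charges are IAO charges and bond orders are Wiberg bond orders in the IAO basis, at B3LYP-D3(BJ)/def2-SVP. Which new bond has come further? At the transition state, C1-C6 is less advanced than C7-C3: C7-C3 has made 39% of its change in bond order at the transition state, and C1-C6 has made 23% of its change in bond order. Two of the remaining bonds in play show a bond order of 1.43 for C3-C6 and a bond order of 1.43 for C1-N8, which is drawn single on both sides but has partial double-bond character in the ylide. Where on the path does this point lie? This is an early transition state, and the path has a single stage.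

Now the electrons. Partner A has given up 0.23 e of charge at the transition state, and partner B has taken up 0.23 e of charge at the transition state. On the orbital side, the gap from the HOMO of partner A to the LUMO of partner B at B3LYP-D3(BJ)/def2-SVP, 3.3 eV, is smaller than the gap from the HOMO of partner B to the LUMO of partner A at B3LYP-D3(BJ)/def2-SVP, 5.4 eV.

Now the energies. The setting, unless another is named: free energy (harmonic, 1 atm), PBE0-D3(BJ)/def2-SVP//B3LYP-D3(BJ)/def2-SVP, the gas phase, with a barrier measured from the separated molecules. How high is the climb? The step needs a barrier that comes to 8.1 kcal/mol above the separated molecules, in free energy (harmonic, 1 atm) at PBE0-D3(BJ)/def2-SVP//B3LYP-D3(BJ)/def2-SVP in the gas phase. And where does the step end? The calculation gives a -40.6 kcal/mol reaction energy between the separate, relaxed molecules of the two sides, in free energy (harmonic, 1 atm) at PBE0-D3(BJ)/def2-SVP//B3LYP-D3(BJ)/def2-SVP in the gas phase.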